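`C[C:3](C)([CH2:4]C(F)(F)F)[N+:5](C)(C)[O-:7]`

How far does the barrier of one step differ from level to level of theory when every level works on the same optimised structures?

C3 carries two methyl groups and N5, a positively charged nitrogen that bears two methyl groups of its own and the negatively charged oxygen O7. Next to C3 stands C4, which carries the trifluoromethyl group and two hydrogens, among them H4. As drawn, the step is `C[C:3](C)([CH2:4]C(F)(F)F)[N+:5](C)(C)[O-:7]>>C[C:3](C)=[CH:4]C(F)(F)F.C[N:5](C)[OH:7]`. Two bonds break and one forms: H4-C4 breaks, C3-N5 breaks and H4-O7 forms. C4-C3 rises to a double bond. The products are `C[C:3](C)=[CH:4]C(F)(F)F` and `C[N:5](C)[OH:7]`, the latter with the former H4 on O7. As drawn, from left to right, this step is a Cope elimination.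

The saddle point and the minima on both sides were optimised at B3LYP-D3(BJ)/def2-SVP, and every other level is a single point on those geometries. Four questions stand open. What does the dispersion term do to the barrier? What does going to each other level do to it? How high is the barrier at each level? On which side of zero does the reaction energy lie at each level? Unless something else is named, barriers are counted from the reactant at its lowest located minimum and given in electronic energy, in the gas phase, at B3LYP-D3(BJ)/def2-SVP.

The dispersion term comes first. At B3LYP-D3(BJ)/def2-SVP, in electronic energy, the D3(BJ) dispersion term moves the barrier, counted from the reactant at its lowest located minimum, by 0.9 kcal/mol: the two values count as about the same. Now the other levels, each reached from the geometry's own level. Two of them keep the basis set of that geometry. Going from B3LYP-D3(BJ)/def2-SVP to PBE0-D3(BJ)/def2-SVP//B3LYP-D3(BJ)/def2-SVP, in electronic energy in the gas phase, raises the barrier, counted from the reactant at its lowest located minimum, by 1.4 kcal/mol. The second of these two comes next. Going from B3LYP-D3(BJ)/def2-SVP to ωB97X-D/def2-SVP//B3LYP-D3(BJ)/def2-SVP, in electronic energy in the gas phase, raises the barrier, counted from the reactant at its lowest located minimum, by 3.9 kcal/mol. The remaining two share another basis set. Going from B3LYP-D3(BJ)/def2-SVP to ωB97X-D/def2-TZVP//B3LYP-D3(BJ)/def2-SVP, in electronic energy in the gas phase, raises the barrier, counted from the reactant at its lowest located minimum, by 6.3 kcal/mol. One shift remains. Going from B3LYP-D3(BJ)/def2-SVP to M06-2X/def2-TZVP//B3LYP-D3(BJ)/def2-SVP, in electronic energy in the gas phase, raises the barrier, counted from the reactant at its lowest located minimum, by 8.7 kcal/mol.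

Now the barriers themselves, in the same order of levels. The step starts with an 11.8 kcal/mol barrier above the reactant at its lowest located minimum, in electronic energy at B3LYP-D3(BJ)/def2-SVP in the gas phase. The counterpart stripped of the dispersion term shows a 10.9 kcal/mol barrier above the reactant at its lowest located minimum, in electronic energy at B3LYP/def2-SVP//B3LYP-D3(BJ)/def2-SVP in the gas phase. Next stands a 13.2 kcal/mol barrier above the reactant at its lowest located minimum, in electronic energy at PBE0-D3(BJ)/def2-SVP//B3LYP-D3(BJ)/def2-SVP in the gas phase. The saddle point then shows a 15.7 kcal/mol barrier above the reactant at its lowest located minimum, in electronic energy at ωB97X-D/def2-SVP//B3LYP-D3(BJ)/def2-SVP in the gas phase. With the other basis set there is an 18.1 kcal/mol barrier above the reactant at its lowest located minimum, in electronic energy at ωB97X-D/def2-TZVP//B3LYP-D3(BJ)/def2-SVP in the gas phase. The last in this order is a 20.5 kcal/mol barrier above the reactant at its lowest located minimum, in electronic energy at M06-2X/def2-TZVP//B3LYP-D3(BJ)/def2-SVP in the gas phase.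

That leaves the two sides of the step, again in the same order. The step has a reaction energy that comes to 3.9 kcal/mol between the separate, relaxed molecules of the two sides, in electronic energy at B3LYP-D3(BJ)/def2-SVP in the gas phase. The counterpart stripped of the dispersion term shows a reaction energy that comes to -6.2 kcal/mol between the separate, relaxed molecules of the two sides, in electronic energy at B3LYP/def2-SVP//B3LYP-D3(BJ)/def2-SVP in the gas phase. Next stands a reaction energy that comes to 7.3 kcal/mol between the separate, relaxed molecules of the two sides, in electronic energy at PBE0-D3(BJ)/def2-SVP//B3LYP-D3(BJ)/def2-SVP in the gas phase. Then comes a reaction energy that comes to 5.6 kcal/mol between the separate, relaxed molecules of the two sides, in electronic energy at ωB97X-D/def2-SVP//B3LYP-D3(BJ)/def2-SVP in the gas phase. With the other basis set there is a reaction energy that comes to 2.0 kcal/mol between the separate, relaxed molecules of the two sides, in electronic energy at ωB97X-D/def2-TZVP//B3LYP-D3(BJ)/def2-SVP in the gas phase. The last in this order is a reaction energy that comes to 3.3 kcal/mol between the separate, relaxed molecules of the two sides, in electronic energy at M06-2X/def2-TZVP//B3LYP-D3(BJ)/def2-SVP in the gas phase.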